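`CC[C:7](=[O:3])/[C:5](F)=[C:1](/C)[O:6][C:8](C)=O>>CC/[C:7]([O:3][C:8](C)=O)=[C:5](\F)[C:1](C)=[O:6]`

`CC[C:7](=[O:3])/[C:5](c1ccoc1)=[C:1](/C)[O:6][C:8](C)=O>>CC/[C:7]([O:3][C:8](C)=O)=[C:5](\c1ccoc1)[C:1](C)=[O:6]`

The two reactions drawn here belong to one class: read from left to right, each is a 1,5-shift of an acyl group between the two oxygens of an enol ester of a 1,3-dicarbonyl compound.

Swap one group on C5 and you have gone from one reaction to the other: the fluoro member has a single fluorine atom there, and the 3-furyl member has a furan ring, bonded to C5 through a ring carbon that is not attached to the ring oxygen. Everything else in the two drawings is identical. Each starting material is an open chain. At one end, C7 is a ketone carbon, double-bonded to O3 and carrying an ethyl group. C7 is joined to C5, and C5 is double-bonded to C1. C1 carries a methyl group and the enol oxygen O6, and O6 carries an acetyl group whose carbonyl carbon is C8. In both reactions the acetyl group passes from O6 to O3: O3-C8 forms and O6-C8 breaks. Along the chain, C7-C5 rises to a double bond, C1-O6 rises to a double bond, O3-C7 drops to a single bond and C5-C1 drops to a single bond. The changed group sits on the middle carbon of that chain. C5 is an end of neither O3-C8 nor O6-C8; it is next to C7 and C1, the carbons that hold O3 and O6. Each product is again an enol ester: the acetyl group sits on O3 at the ethyl-bearing carbon C7, and C1 with O6 is now a methyl ketone, with the fluorine atom or the furan ring still on C5.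

A barrier means, for both members, the height above the reactant at its lowest located minimum; the energies at both levels rest on the geometries optimised at B3LYP-D3(BJ)/def2-SVP; the numbers compared are electronic energies in the gas phase; at 1.0 kcal/mol or less a gap counts as too close to call.

At B3LYP-D3(BJ)/def2-SVP the barrier is 15.8 kcal/mol for the fluoro member and 12.2 kcal/mol for the 3-furyl member, a gap of 3.6 kcal/mol with the 3-furyl member as the lower.

The fluoro member's barrier stands at 18.0 kcal/mol and the 3-furyl member's at 13.7 kcal/mol at ωB97M-V/def2-TZVP: the 3-furyl member has the lower barrier, by 4.3 kcal/mol.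

Between B3LYP-D3(BJ)/def2-SVP and ωB97M-V/def2-TZVP the two barriers move by +2.2 kcal/mol (the fluoro member) and +1.5 kcal/mol (the 3-furyl member); the gap, the 3-furyl member's barrier less the fluoro member's, goes from -3.6 kcal/mol to -4.3 kcal/mol: a move of 0.7 kcal/mol.

Among 311 counted pairs that 235 reactions of the class form, a gap moves by 0.4 kcal/mol in the median where a barrier moves by 1.9 kcal/mol (sizes alone), and by 0.8 kcal/mol or less in eight pairs of ten; taken over the 175 pairs whose gap is called at B3LYP-D3(BJ)/def2-SVP: the same order at ωB97M-V/def2-TZVP in 146, the other order in none, too close to call in 29; the class's count takes in this pair too.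

Where a further pair of the class comes in, the gap at B3LYP-D3(BJ)/def2-SVP carries over to ωB97M-V/def2-TZVP as it is, within 0.8 kcal/mol in eight cases of ten; the barriers themselves move at least twice as far: 1.9 kcal/mol in the median against 0.4 kcal/mol; what is counted is what the change of level does to a pair's gap, not the error of either level.

This pair's own move of the gap, 0.7 kcal/mol, lies within the 0.8 kcal/mol that covers eight cases of ten; the order of the two holds, with the 3-furyl member the lower at B3LYP-D3(BJ)/def2-SVP as at ωB97M-V/def2-TZVP.

How often such an estimate holds was counted on some computed cases of the class; for further cases it may hold less often.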